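`C[c:7]1[cH:8]o[c:4](N)[c:6]1O`

Groups first. The reactant is a furan, a five-membered ring of four carbons and one oxygen. C4 is bonded to the ring oxygen and carries an amino group. C8 is bonded to that same oxygen from the other side and carries a hydrogen. C6 is the neighbour of C4 and carries a hydroxyl group, and C7, between C6 and C8, carries a methyl group. The step as drawn is `C[c:7]1[cH:8]o[c:4](N)[c:6]1O>>C[C:7]1=[C:6](O)[C@@:4]2(N)O[C@H:8]21`. Its class: steps of two public data sets, computed anew, in which bonds between the same elements form, break and change their order in the same pattern.

C4 and C8 are the two ring carbons bonded to the oxygen, and in the reactant they are not bonded to each other. Here they are linked across the ring: C4-C8 forms. Written out with localised bonds, the furan ring has two carbon-carbon double bonds, C4-C6 and C7-C8, with the single bond C6-C7 between them. C4-C6 drops to a single bond, C7-C8 drops to a single bond, and C6-C7 rises to a double bond. The oxygen keeps both of its bonds, to C4 and to C8, and no bond breaks. No atom is gained, lost or handed to another atom, so reactant and product are isomers. The product is bicyclic: a three-membered ring holding the oxygen shares an edge with a four-membered all-carbon ring that holds the new double bond. C4 now bears the amino group, the oxygen, C6 and C8, and C8 bears its hydrogen, the oxygen, C7 and C4.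

Counted from the minimum at the reactant end of the path: electronic energies, gas phase, geometries from B3LYP-D3(BJ)/def2-SVP throughout. From M06-2X/def2-TZVP to ωB97M-V/def2-TZVP this step's barrier goes from 84.1 kcal/mol to 82.6 kcal/mol: by -1.5 kcal/mol. Its class, 59 steps computed alike, has a median of -1.2 kcal/mol for that change, with eight of ten from -2.1 kcal/mol to -0.6 kcal/mol: this step lies inside that span. Add the class's median to a barrier at M06-2X/def2-TZVP: in eight of ten or more of these steps the sum lay within 0.9 kcal/mol of the barrier at ωB97M-V/def2-TZVP; on a next step of the class allow for as much. This step's own sum, 82.9 kcal/mol, misses its barrier at ωB97M-V/def2-TZVP by 0.3 kcal/mol: within the allowance; with nothing added the two barriers lie 1.5 kcal/mol apart; this step is one of the 59 steps counted.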